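Start from the drawn structures: `O=C1C[C@@H]([C@H]2O[C@@H](n3ccc(=O)[nH:4][c:1]3=[O:3])[C@H](O)[C@@H]2O)[S@+]([O-])S1.C[OH:7]>>O=C1C[C@@H]([C@H]2O[C@@H](n3ccc(=O)[n:4][c:1]3[OH:3])[C@H](O)[C@@H]2O)[S@+]([O-])S1.C[OH:7]`. On the left, N4 carries H4, C1 carries the carbonyl oxygen O3, and N4 and C1 are bonded in the ring. The methanol brings O7 with H7. On the right, O3 carries the former H7, O7 carries the former H4, and N4 bears no hydrogen. So O3-H7 and H4-O7 form, while N4-H4 and H7-O7 break. The sugar and the ring with the two sulfur atoms are drawn the same on both sides. The change drawn is a proton shift from a nitrogen to the oxygen of the carbonyl group beside it, with methanol carrying the proton.

Now the forecast, kept short. The forecaster was shown the drawings, the changing bonds, the method and the questions, but no number. The forecaster pictured methanol bridging N4 and O3 in a cyclic array. It reasoned that this array would spare the step the cost of an unassisted shift. The forecaster thought the sugar and the sulfur ring would be too far off to move the barrier strongly. It judged the hydrogen on N4 acidic and O3 modestly basic. The forecaster argued that the gas phase would offer nothing to stabilise the charge separation. It judged methanol a good carrier of the proton. It expected zero-point energy to trim the electronic barrier. It expected tightening of the cyclic array to add slightly to it.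

For the geometry, the forecaster expected both protons in flight at the saddle point. The forecaster reasoned that the step would be uphill, so the transition state should lie late. It expected H7 close to O3 there. It expected H4 about equally far from N4 and O7.

Now the calculation. Both energies and geometries were taken from OrbMol v2, a neural network potential. The potential approximates ωB97M-V/def2-TZVPD. Each electronic energy holds a correction from a small network taught on related steps at the potential's target DFT level. Gas-phase free energy (low modes after Grimme, 1 atm and 298 K) is meant, measured from the complex of the two partners.

How high is the step? The calculation arrives at an activation barrier of 17.6 kcal/mol. The blind guess of 18.0 kcal/mol for the barrier came out 0.4 kcal/mol too high. Next comes an energy change of 14.5 kcal/mol from start to end of the path, where the products lie together as one complex. Only one starting arrangement and conformer of the partners was followed.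

On to the bonds, reference values for later. The reactant side has N4-H4 of length 1.02 Å at the path's reactant end and H7-O7 at 0.97 Å at the start of the path. The product side has O3-H7 at 1.01 Å at the path's end and H4-O7 at 0.98 Å at the product end.

GFN2-xTB supplied the bond orders, of Wiberg's kind. The two breaking bonds show an N4-H4 bond order of 0.19 at the transition state and an H7-O7 bond order of 0.53. Two of the bonds at C1 carry an N4-C1 bond order of 1.40 and a C1-O3 bond order of 1.34. The two forming bonds come in at an O3-H7 bond order of 0.29 and an H4-O7 bond order of 0.66.

Lengths at the transition state, then. The computed structure has N4-H4 at 1.53 Å at the saddle point and H7-O7 at 1.13 Å at the saddle point. Between the carbonyl oxygen and its new proton, the same structure has O3-H7 measuring 1.32 Å in the transition state. The guess of 1.15 Å for O3-H7 proved 0.17 Å too short. On the methanol side, the saddle point has H4-O7 of length 1.07 Å at the saddle point. The forecast of 1.20 Å for H4-O7 proved 0.13 Å too long. H4 lies closer to O7 than to N4, though the forecaster had expected it about equally far from both. The thermal terms stem from the uncorrected potential.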